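The forecaster could see the two structures, the bonds that change, the level, the medium and what was asked; it could see no number of the calculation, neither an energy nor a length. Drawn with labels on the reacting atoms, the reaction is `CCC(=O)C[S:1][O:7][CH2:5][C:4]#[CH:8]>>CCC(=O)C[S@:1]([CH:8]=[C:4]=[CH2:5])=[O:7]`. As drawn, from left to right, this step is a [2,3]-sigmatropic rearrangement of a propargylic sulfenate to an allenyl sulfoxide.

On the left, S1 has two neighbours, the oxygen O7 and the methylene carbon of the ketone chain. O7 links S1 to the methylene carbon C5, C5 is joined to C4, and C4 and C8 share a triple bond, with C8 as the terminal carbon bearing one hydrogen. On the right, S1 is bonded to C8 and doubly bonded to O7, and C8, C4 and C5 form a run of two cumulated double bonds that ends in a methylene group. C8-S1 forms and C5-O7 breaks. C4-C5 rises to a double bond, O7-S1 rises to a double bond, and C8-C4 drops to a double bond. The ketone chain on sulfur is drawn alike on both sides. The reacting atoms S1, O7, C5, C4 and C8 form a ring of five atoms at the transition state.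

The forecaster reasoned that the weak sulfur-oxygen single bond of the sulfenate would give way to a strong, polarised sulfur-oxygen double bond in the sulfoxide, and that turning the alkyne into an allene would cost little. The forecaster concluded that the step should be strongly exothermic. An early transition state, on the reactant side, would be expected from so large a driving force. At that point the carbon-oxygen bond should be only moderately stretched, and the new carbon-sulfur bond should still be long. The forecaster judged such rearrangements to be facile, and it reasoned, probably mistakenly, that the propargylic case should be a little faster than the allylic one; the allylic shift is usually the faster of the two. The forecaster inferred the height of the barrier from that ease.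

In the calculation, the transition state has a single imaginary frequency of 305i cm-1. The path has a single stage. How high does this path climb? The level is ωB97M-V/def2-TZVP//B3LYP-D3(BJ)/def2-SVP in the gas phase and the energies are given in electronic energy, unless something else is named; a barrier is counted from the reactant at its lowest located minimum. Across the whole step the calculation finds a reaction energy in electronic energy between the separate, relaxed molecules of the two sides at ωB97M-V/def2-TZVP//B3LYP-D3(BJ)/def2-SVP in the gas phase that comes to -4.2 kcal/mol. At this level the step is less exothermic than the forecaster expected. For acetonitrile, going from the gas phase to the SMD (solvation model based on density) continuum model of acetonitrile at B3LYP-D3(BJ)/def2-SVP, in electronic energy, moves the barrier, counted from the reactant at its lowest located minimum, by 0.6 kcal/mol, which counts as about the same. For toluene, going from the gas phase to the SMD (solvation model based on density) continuum model of toluene at B3LYP-D3(BJ)/def2-SVP, in electronic energy, moves the barrier, counted from the reactant at its lowest located minimum, by 0.4 kcal/mol, which counts as about the same. Keeping the structures of the saddle point and of the minima on both sides as B3LYP-D3(BJ)/def2-SVP gave them, the barrier in electronic energy above the reactant at its lowest located minimum in the gas phase is 22.9 kcal/mol at B3LYP-D3(BJ)/def2-SVP, 20.9 kcal/mol at B3LYP-D3(BJ)/6-31G(d), 29.9 kcal/mol at M06-2X/6-31G(d), 29.5 kcal/mol at ωB97X-D/def2-SVP and 24.6 kcal/mol at ωB97M-V/def2-TZVP. The blind forecast of 19.0 kcal/mol for the barrier in electronic energy above the reactant at its lowest located minimum at ωB97M-V/def2-TZVP//B3LYP-D3(BJ)/def2-SVP in the gas phase lies 5.6 kcal/mol under the calculated value.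

Now the geometry of the two bonds that change. The breaking bond starts from C5-O7 at 1.43 Å at the reactant end of the path and passes through C5-O7 at 1.91 Å at the transition state. The forecast of 2.02 Å for C5-O7 is 0.11 Å longer than the calculated value and counts as a hit. The new bond ends with C8-S1 at 1.83 Å at the product end of the path and passes on the way through C8-S1 at 2.34 Å at the transition state. The forecast of 2.45 Å for C8-S1 is 0.11 Å longer than the calculated value and counts as a hit.

What do the electrons do along the way? Bond orders are Wiberg bond orders in the IAO basis and charges are IAO charges, at B3LYP-D3(BJ)/def2-SVP. The two drawn bonds carry C8-S1 with a bond order of 0.38 at the transition state and C5-O7 with a bond order of 0.46. The remaining bonds of the ring carry C4-C5 with a bond order of 1.42, O7-S1 with a bond order of 1.13 and C8-C4 with a bond order of 2.39. The charge on sulfur runs from 0.34 e on S1 at the reactant end of the path to 0.69 e on S1 at the transition state. The charge on the oxygen runs from -0.49 e on O7 at the reactant end of the path to -0.65 e on O7 at the transition state. The methylene carbon runs from -0.05 e on C5 at the reactant end of the path to -0.15 e on C5 at the transition state. The terminal carbon runs from -0.21 e on C8 at the reactant end of the path to -0.24 e on C8 at the transition state.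

What does the motion across the barrier look like? C8-S1 makes up 37% of the stretching of the two forming and breaking bonds in the imaginary mode, and C5-O7 makes up 63% of the stretching of the two forming and breaking bonds in the imaginary mode. How far have the bonds come? C8-S1 has made 46% of its change in bond order at the transition state, and C5-O7 has made 52% of its change in bond order. The two forming and breaking bonds have made 49% of their change in bond order on average. The blind forecast that the transition state would be early does not hold: the transition state is central.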